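What could the forecaster see, and what not? It saw the drawn structures, `C/[CH:8]=[CH:5]\C[C:6](C)=[C:4]=O` going to `CC1C(=O)C2(C)CC12`, and it was told which bonds change. It saw no length, no bond order and no energy.

The drawing itself says this. C6-C5 forms and C8-C4 forms, and the four reacting atoms close a ring of four. C6 and C5 are already joined through one methylene carbon, so a ring of three closes beside it. C6 carries a methyl group, and so does C8. C4 bears the oxygen.

How close would each new bond be at the saddle point? The forecaster reasoned that C4 should be the site that accepts electrons and that C8 should be the end of the alkene that offers them. It therefore expected the contact between these two to run in front and to be close to a bond at the transition state. For the other pair the forecaster argued that the single tether carbon would keep C6 and C5 from moving apart. Their separation should, in the forecaster's view, be shortened at the saddle point without yet being a bond.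

Where on the path would the saddle point lie? The forecaster thought that the cost of the bicyclic frame would be paid ahead of the transition state, with one bond almost made, and it concluded that the transition state should be late. The forecaster expected a high barrier, reasoning that the tether would add twisting and would not help.

What has to be known to test this? The geometry comes at the start. The calculation gives lengths of 2.14 Å for C6-C5 and 1.84 Å for C8-C4 at the transition state. For scale, the finished ring has C6-C5 at 1.55 Å at the product end of the path and C8-C4 at 1.55 Å.

Distances alone do not tell how much bonding there is. A word on terms: by bond order is meant the Wiberg bond order in the IAO basis, by charge the IAO charge, at B3LYP-D3(BJ)/def2-SVP. The calculation then finds that the bond order of C8-C4 at the transition state, 0.53, is larger than that of C6-C5, 0.24. Counted as progress, C8-C4 has made 57% of its change in bond order at the transition state, while C6-C5 has made 27% of its change in bond order. Which motion carries the molecule over the top? The saddle point has a single imaginary frequency of 429i cm-1, and of the stretching of the two forming bonds in the imaginary mode, C8-C4 makes up 94%. As for the sequence, along the path C8-C4 changes before C6-C5, and the path has a single stage. For the position of the saddle point the calculation finds that on average the two forming bonds stand at 42% of their change in bond order at the transition state.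

How high is the climb? The convention is needed here: unless something else is named, an energy here is an electronic energy at ωB97M-V/def2-TZVP on geometries from B3LYP-D3(BJ)/def2-SVP in the gas phase, and a barrier is counted from the minimum at the reactant end of the path. The calculation gives a 29.8 kcal/mol barrier in electronic energy above the minimum at the reactant end of the path at ωB97M-V/def2-TZVP//B3LYP-D3(BJ)/def2-SVP in the gas phase. Across the whole step it gives a reaction energy of -1.8 kcal/mol in electronic energy between the minima at the two ends of the path at ωB97M-V/def2-TZVP//B3LYP-D3(BJ)/def2-SVP in the gas phase.

Now the forecast, item by item. On the tethered pair: the blind forecast of 2.25 Å for C6-C5 at the transition state came out 0.11 Å too long, which counts as a hit. On the other new bond: the forecast of 1.85 Å for C8-C4 came out 0.01 Å too long, which counts as a hit. On the place of the saddle point: the blind forecast that the transition state would be late does not hold: the transition state is central. On the barrier: the blind forecast of 38.0 kcal/mol for the barrier in electronic energy above the minimum at the reactant end of the path at ωB97M-V/def2-TZVP//B3LYP-D3(BJ)/def2-SVP in the gas phase came out 8.2 kcal/mol too high.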